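What has to be known first is what kind of step this is, and the forecaster thought at once of an isopropyl group shifting from one nitrogen to the other within a single molecule. The drawn reaction is `C/[C:7](=[N:6]/N)[N:2](N)[CH:8](C)C>>C/[C:7]([N:6](N)[CH:8](C)C)=[N:2]\N`. Reading the structures: C8-N6 forms and C8-N2 breaks, C7-N6 drops to a single bond and N2-C7 rises to a double bond, and the four atoms C8, N2, C7 and N6 make up the ring of reacting atoms at the saddle point.

What would the two sides look like next to each other? The forecaster reasoned that the two nitrogen ends are near mirror images, each with an amino group, with a methyl group on the carbon between them. It reasoned that the shift merely exchanges which nitrogen holds the double bond. The two sides should therefore be equal in energy, and the transition state was expected to be symmetric and central, with both partial bonds equally long. The forecaster argued that a saturated carbon in a four-membered arrangement could keep good overlap with only one terminus at a time, and that a secondary carbon would bring no real electronic relief. The amino groups were thought to help somewhat. From this it expected a demanding climb and two partial bonds stretched beyond an ordinary single bond.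

Now the calculation, and the question of where its numbers come from. The saddle point and the energies, at B3LYP-D3/TZVP, come from the RGD1 data set, which assigned the saddle point to this reaction with a trained classifier and reports no path followed from it at a DFT level; ours, on the data set's geometries, are the bond orders and charges, at B3LYP-D3(BJ)/def2-SVP. On the convention: what follows is electronic energy at B3LYP-D3/TZVP in the gas phase wherever nothing else is named, with each barrier counted from the reactant as the data set optimised it on its own.

How long are the two partial bonds? The saddle point shows C8-N6 at 2.30 Å and C8-N2 at 2.27 Å at the transition state. How much bonding remains in them? One definition is needed: by bond order is meant the Wiberg bond order in the IAO basis, by charge the IAO charge, at B3LYP-D3(BJ)/def2-SVP on the data set's geometries. The calculation gives a bond order of 0.36 for C8-N6 at the transition state and a bond order of 0.31 for C8-N2. For the two bonds of the central carbon it gives a bond order of 1.45 for N2-C7 and a bond order of 1.41 for C7-N6. On how far each partial bond has come: C8-N6 stands at 37% of its change in bond order, and C8-N2 stands at 68% of its change in bond order. On the two of them: on average the two forming and breaking bonds stand at 53% of their change in bond order. Where does the charge sit? The calculation puts a charge of 0.03 e on C8, with a charge of -0.24 e on N2 and a charge of -0.28 e on N6.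

How high is the saddle point? The calculation gives a 63.1 kcal/mol barrier in electronic energy at B3LYP-D3/TZVP in the gas phase (above the reactant as the data set optimised it on its own). What separates the two sides? It gives a reaction energy of 0.0 kcal/mol in electronic energy at B3LYP-D3/TZVP in the gas phase (between the molecules of the two sides, each as the data set optimised it on its own). For the way back it gives a 63.1 kcal/mol reverse barrier in electronic energy at B3LYP-D3/TZVP in the gas phase (above the product as the data set optimised it on its own).

The verdicts remain, item by item. On the position of the saddle point: the blind forecast that the transition state would be central holds: this is a central transition state. On the forming bond: the blind forecast of 2.10 Å for C8-N6 at the transition state came out 0.20 Å too short. On the breaking bond: the forecast of 2.10 Å for C8-N2 came out 0.17 Å too short. On the height: the blind forecast of 49.0 kcal/mol for the barrier in electronic energy at B3LYP-D3/TZVP in the gas phase (above the reactant as the data set optimised it on its own) came out 14.1 kcal/mol too low.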